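The diene `[CH:6]1=[CH:8]C2([CH:4]=[CH:5]1)CC2` is a five-membered ring whose one saturated carbon is shared with a three-membered ring; that spiro carbon is joined to both diene ends, C8 and C4. In the alkene partner `[CH2:3]=[CH:9]C(=O)OC`, C9 carries the methyl ester group and C3 is an unsubstituted methylene end. As drawn, C8-C3 forms and C4-C9 forms, C8-C6 and C5-C4 each drop to a single bond, C3-C9 drops to a single bond, and C6-C5 rises to a double bond. The reacting atoms form a ring of six atoms at the transition state, which is endo, with the ester carbonyl group s-cis to the reacting C3-C9 double bond.

The forecaster reasoned that a diene locked in a ring would pay no conformational price on the way to the saddle point. It reasoned that the ester group should make the alkene a good match for this diene, and that the three-membered ring should interfere little with the approach. For the reaction energy the forecaster argued that trading two pi bonds for two sigma bonds should release much energy, and that the spiro ring on the one-carbon bridge should take a small part of it back.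

A convention comes before any number: barriers are counted from the separated molecules; unless something else is named they are given in electronic energy, in the gas phase, at ωB97M-V/def2-TZVP//B3LYP-D3(BJ)/def2-SVP. Under this convention the saddle point has a barrier in electronic energy above the separated molecules at ωB97M-V/def2-TZVP//B3LYP-D3(BJ)/def2-SVP in the gas phase that comes to 14.0 kcal/mol. On the height of this step, the blind forecast of 16.0 kcal/mol for the barrier in electronic energy above the separated molecules at ωB97M-V/def2-TZVP//B3LYP-D3(BJ)/def2-SVP in the gas phase was 2.0 kcal/mol too high, which counts as a hit. The product side gives a reaction energy of -27.5 kcal/mol in electronic energy between the separate, relaxed molecules of the two sides at ωB97M-V/def2-TZVP//B3LYP-D3(BJ)/def2-SVP in the gas phase. The blind forecast of -33.0 kcal/mol for the reaction energy in electronic energy between the separate, relaxed molecules of the two sides at ωB97M-V/def2-TZVP//B3LYP-D3(BJ)/def2-SVP in the gas phase was 5.5 kcal/mol too low.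

The same saddle point can be quoted in other kinds of energy. As a first correction, going from electronic energy to electronic energy with zero-point energy at B3LYP-D3(BJ)/def2-SVP in the gas phase raises the barrier, counted from the separated molecules, by 1.4 kcal/mol. For the thermal step, going from electronic energy to enthalpy at B3LYP-D3(BJ)/def2-SVP in the gas phase moves the barrier, counted from the separated molecules, by 0.7 kcal/mol, which counts as about the same. The free energy of activation is the difference in free energy between the transition state and the chosen starting point, at a stated temperature and standard state. In the harmonic treatment, going from electronic energy to free energy (harmonic, 1 atm) at B3LYP-D3(BJ)/def2-SVP in the gas phase raises the barrier, counted from the separated molecules, by 14.4 kcal/mol. With the low modes treated after Grimme, the calculation arrives at a barrier in free energy (low modes after Grimme, 1 atm) above the separated molecules at ωB97M-V/def2-TZVP//B3LYP-D3(BJ)/def2-SVP in the gas phase that comes to 28.8 kcal/mol. A change of standard state leaves a barrier in free energy (low modes after Grimme, 1 M) above the separated molecules at ωB97M-V/def2-TZVP//B3LYP-D3(BJ)/def2-SVP in the gas phase that comes to 27.0 kcal/mol.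

There remains the starting point of the count. The two partners form a complex, and from it the computed climb is a barrier in electronic energy above the complex of the two partners at ωB97M-V/def2-TZVP//B3LYP-D3(BJ)/def2-SVP in the gas phase that comes to 18.4 kcal/mol. In free energy this starting point yields a barrier in free energy (low modes after Grimme, 1 atm) above the complex of the two partners at ωB97M-V/def2-TZVP//B3LYP-D3(BJ)/def2-SVP in the gas phase that comes to 20.9 kcal/mol.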